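Start with the drawing: `COC[C@@]1(C(=O)OC)C[C@@H:2]2[CH:7]=[CH:6][C@H:4]1[N:1]=[N:8]2>>COC[C@@]1(C(=O)OC)C[CH:2]=[CH:7][CH:6]=[CH:4]1.[N:8]#[N:1]`. C2 and C4 each carry one hydrogen; C2 is bonded to a methylene carbon, and C4 to the quaternary carbon that holds the ester group and the methoxymethyl group. As drawn, from left to right, this step is a retro-Diels-Alder loss of dinitrogen from the bicyclic adduct of an azine and an alkene. C2 and C4 are spanned by the two nitrogens N1 and N8 on one side and by the double bond between C6 and C7 on the other. C2-N8 and N1-C4 break. C2-C7 rises to a double bond, C4-C6 rises to a double bond, and C6-C7 drops to a single bond.

What should all this cost? The forecaster reasoned that the two carbon-nitrogen bonds should break together in one concerted event. It expected their cleavage to be the main term in the barrier. The forecaster judged that the quaternary carbon should matter little, since it could not conjugate with the forming diene. It assumed that the azo bridge already stood in the geometry this breaking needs, and that a stepwise route would demand more. The forecaster expected energy to be released overall, from the new triple bond between the nitrogens, the opening of the bicyclic framework and the conjugation of the diene.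

What has to be fixed before any number can mean anything? The convention. Unless something else is named, an energy here is an electronic energy at ωB97M-V/def2-TZVP on geometries from B3LYP-D3(BJ)/def2-SVP in the gas phase, and a barrier is counted from the reactant at its lowest located minimum.

How high is the climb? The calculation finds a 12.4 kcal/mol barrier in electronic energy above the reactant at its lowest located minimum at ωB97M-V/def2-TZVP//B3LYP-D3(BJ)/def2-SVP in the gas phase. The blind forecast of 23.0 kcal/mol for the barrier in electronic energy above the reactant at its lowest located minimum at ωB97M-V/def2-TZVP//B3LYP-D3(BJ)/def2-SVP in the gas phase was 10.6 kcal/mol too high.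

What happens once vibrations count? Zero-point energy yields a 10.8 kcal/mol barrier in electronic energy with zero-point energy above the reactant at its lowest located minimum at ωB97M-V/def2-TZVP//B3LYP-D3(BJ)/def2-SVP in the gas phase. The next kind of energy is enthalpy, with a 10.9 kcal/mol barrier in enthalpy above the reactant at its lowest located minimum at ωB97M-V/def2-TZVP//B3LYP-D3(BJ)/def2-SVP in the gas phase.

The free energy of activation is the gap in free energy between the saddle point and the reactant, the quantity that governs the rate of the step. Here the calculation has a 10.8 kcal/mol barrier in free energy (harmonic, 1 atm) above the reactant at its lowest located minimum at ωB97M-V/def2-TZVP//B3LYP-D3(BJ)/def2-SVP in the gas phase. Treating the low modes after Grimme gives a 10.8 kcal/mol barrier in free energy (low modes after Grimme, 1 atm) above the reactant at its lowest located minimum at ωB97M-V/def2-TZVP//B3LYP-D3(BJ)/def2-SVP in the gas phase. Does the standard state matter? The two answers are a 10.8 kcal/mol barrier in free energy (harmonic, 1 M) above the reactant at its lowest located minimum at ωB97M-V/def2-TZVP//B3LYP-D3(BJ)/def2-SVP in the gas phase and a 10.8 kcal/mol barrier in free energy (low modes after Grimme, 1 M) above the reactant at its lowest located minimum at ωB97M-V/def2-TZVP//B3LYP-D3(BJ)/def2-SVP in the gas phase.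

How much depends on the method, with the structures left alone? Keeping the structures of the saddle point and of the minima on both sides as B3LYP-D3(BJ)/def2-SVP gave them, the barrier in electronic energy above the reactant at its lowest located minimum in the gas phase is 8.3 kcal/mol at B3LYP-D3(BJ)/def2-SVP, 8.6 kcal/mol at B3LYP/6-31G(d), 7.4 kcal/mol at B3LYP-D3(BJ)/def2-TZVP and 12.4 kcal/mol at ωB97M-V/def2-TZVP. In electronic energy in the gas phase, the change from B3LYP-D3(BJ)/def2-SVP to B3LYP/6-31G(d)//B3LYP-D3(BJ)/def2-SVP moves the barrier, counted from the reactant at its lowest located minimum, by 0.3 kcal/mol, which counts as about the same. In electronic energy in the gas phase, the change from B3LYP-D3(BJ)/def2-SVP to B3LYP-D3(BJ)/def2-TZVP//B3LYP-D3(BJ)/def2-SVP moves the barrier, counted from the reactant at its lowest located minimum, by 0.9 kcal/mol, which counts as about the same.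

And a surrounding medium? Going from the gas phase to a conductor-like polarizable continuum model of toluene at B3LYP-D3(BJ)/def2-SVP, in electronic energy, moves the barrier, counted from the reactant at its lowest located minimum, by 1.0 kcal/mol, which counts as about the same. Going from the gas phase to the SMD (solvation model based on density) continuum model of toluene at B3LYP-D3(BJ)/def2-SVP, in electronic energy, raises the barrier, counted from the reactant at its lowest located minimum, by 1.2 kcal/mol. Going from the gas phase to a conductor-like polarizable continuum model of acetonitrile at B3LYP-D3(BJ)/def2-SVP, in electronic energy, raises the barrier, counted from the reactant at its lowest located minimum, by 1.8 kcal/mol. Going from the gas phase to the SMD (solvation model based on density) continuum model of acetonitrile at B3LYP-D3(BJ)/def2-SVP, in electronic energy, raises the barrier, counted from the reactant at its lowest located minimum, by 2.2 kcal/mol.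

Where does the step lead? The path closes with a reaction energy in electronic energy between the minima at the two ends of the path at ωB97M-V/def2-TZVP//B3LYP-D3(BJ)/def2-SVP in the gas phase that comes to -39.1 kcal/mol. The calculation also has a reaction energy in electronic energy between the minima at the two ends of the path at B3LYP-D3(BJ)/def2-SVP in the gas phase that comes to -36.5 kcal/mol. It further holds a reaction energy in electronic energy between the separate, relaxed molecules of the two sides at ωB97M-V/def2-TZVP//B3LYP-D3(BJ)/def2-SVP in the gas phase that comes to -37.9 kcal/mol. The blind forecast of -46.0 kcal/mol for the reaction energy in electronic energy between the separate, relaxed molecules of the two sides at ωB97M-V/def2-TZVP//B3LYP-D3(BJ)/def2-SVP in the gas phase was 8.1 kcal/mol too low.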